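Let us put the step on the board: `COC(=O)Oc1cccc[c:8]1[O:3]/[C:6](C)=[N:2]/C>>COC(=O)Oc1cccc[c:8]1[N:2](C)[C:6](C)=[O:3]`

Read the left side. C8 is a ring carbon of a benzene ring, and it carries O3. The neighbouring ring carbon carries the oxygen of a methyl carbonate group, which is drawn alike on both sides. O3 leads on to C6, which bears a methyl group and a double bond to N2, and N2 bears a methyl group of its own. Now the right side. N2 sits on the ring at C8, keeps its methyl group and stays joined to C6, while O3 is left on C6 alone. The C8-N2 bond forms and the C8-O3 bond breaks. C6-N2 drops to a single bond, and O3-C6 rises to a double bond. As drawn, from left to right, this step is a Chapman rearrangement.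

The saddle point and the minima on both sides are optimised at B3LYP-D3(BJ)/def2-SVP, and every other level here is a single point on those geometries. How high is this saddle point over the reactant, level by level? And what does each level give for the whole step? What follows is electronic energy at B3LYP-D3(BJ)/def2-SVP in the gas phase wherever nothing else is named, with each barrier counted from the reactant at its lowest located minimum.

We start where the geometries were found, and the calculation finds a barrier in electronic energy above the reactant at its lowest located minimum at B3LYP-D3(BJ)/def2-SVP in the gas phase that comes to 39.7 kcal/mol. A single point on these geometries then returns a barrier in electronic energy above the reactant at its lowest located minimum at B3LYP/6-31G(d)//B3LYP-D3(BJ)/def2-SVP in the gas phase that comes to 38.7 kcal/mol. With another functional on the board, we write down a barrier in electronic energy above the reactant at its lowest located minimum at M06-2X/6-31G(d)//B3LYP-D3(BJ)/def2-SVP in the gas phase that comes to 43.6 kcal/mol. Changing the basis set on that functional brings a barrier in electronic energy above the reactant at its lowest located minimum at M06-2X/def2-TZVP//B3LYP-D3(BJ)/def2-SVP in the gas phase that comes to 43.3 kcal/mol. The remaining level gives a barrier in electronic energy above the reactant at its lowest located minimum at ωB97X-D/def2-SVP//B3LYP-D3(BJ)/def2-SVP in the gas phase that comes to 39.9 kcal/mol.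

Now the two sides of the step, each as its own molecule. The geometries' own level supplies a reaction energy of -23.3 kcal/mol in electronic energy between the separate, relaxed molecules of the two sides at B3LYP-D3(BJ)/def2-SVP in the gas phase. Beside it we write a reaction energy of -18.8 kcal/mol in electronic energy between the separate, relaxed molecules of the two sides at B3LYP/6-31G(d)//B3LYP-D3(BJ)/def2-SVP in the gas phase. The next line on the board reads as a reaction energy of -20.6 kcal/mol in electronic energy between the separate, relaxed molecules of the two sides at M06-2X/6-31G(d)//B3LYP-D3(BJ)/def2-SVP in the gas phase. Under it stands a reaction energy of -19.9 kcal/mol in electronic energy between the separate, relaxed molecules of the two sides at M06-2X/def2-TZVP//B3LYP-D3(BJ)/def2-SVP in the gas phase. The remaining entry is a reaction energy of -24.5 kcal/mol in electronic energy between the separate, relaxed molecules of the two sides at ωB97X-D/def2-SVP//B3LYP-D3(BJ)/def2-SVP in the gas phase.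

Back to the saddle point, and to the distance of each barrier from the geometries' own level. How far does each single point stand from that reference? Going from B3LYP-D3(BJ)/def2-SVP to M06-2X/6-31G(d)//B3LYP-D3(BJ)/def2-SVP, in electronic energy in the gas phase, raises the barrier, counted from the reactant at its lowest located minimum, by 3.9 kcal/mol. With the other basis set on the board, going from B3LYP-D3(BJ)/def2-SVP to M06-2X/def2-TZVP//B3LYP-D3(BJ)/def2-SVP, in electronic energy in the gas phase, raises the barrier, counted from the reactant at its lowest located minimum, by 3.6 kcal/mol. And for the remaining level, going from B3LYP-D3(BJ)/def2-SVP to ωB97X-D/def2-SVP//B3LYP-D3(BJ)/def2-SVP, in electronic energy in the gas phase, moves the barrier, counted from the reactant at its lowest located minimum, by 0.2 kcal/mol, which counts as about the same.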